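`CC([CH:3]=[O:5])[C:7](C)([OH:9])[CH2:1]C`

Read off the drawing, the step has an aldehyde group at C3 and a tertiary alcohol at C7 on its left-hand side: `CC([CH:3]=[O:5])[C:7](C)([OH:9])[CH2:1]C>>CC([CH:3]([OH:5])[CH2:1]C)[C:7](C)=[O:9]`. This step is classed by the bonds that change in it: a carbon-carbon bond forms, a hydrogen-oxygen bond forms, a carbon-carbon bond breaks, a hydrogen-oxygen bond breaks, a carbon-oxygen single bond becomes a double bond and a carbon-oxygen double bond becomes a single bond; the other members are steps that start from one molecule, taken from two public data sets and computed anew, that share this pattern. The class takes in which changing bonds share an atom and leaves out all else in a structure; in size the members go up to 10 non-hydrogen atoms. The reactant is a beta-hydroxy aldehyde. C3 is the aldehyde carbon, carrying one hydrogen and the double-bonded oxygen O5. C7 carries the hydroxyl oxygen O9 with its hydrogen H9, a methyl group and an ethyl group, whose methylene carbon is C1. One carbon lies between C3 and C7, and it bears a methyl group and a hydrogen. In this step the ethyl group leaves C7 for C3: C1-C7 breaks and C3-C1 forms. H9 passes from one oxygen to the other: O9-H9 breaks and O5-H9 forms. C7-O9 rises to a double bond, and C3-O5 drops to a single bond. At the saddle point the reacting atoms C3, O5, H9, O9, C7 and C1 form a ring of six atoms. The product is a beta-hydroxy ketone: C7 is now a ketone carbon with O9 as its carbonyl oxygen, and C3 is a secondary alcohol carbon bearing the ethyl group and the new hydroxyl group. On geometries from B3LYP-D3(BJ)/def2-SVP throughout: electronic energies in the gas phase, with barriers from the minimum at the reactant end of the path. This step's barrier is 65.4 kcal/mol at M06-2X/def2-TZVP and 66.1 kcal/mol at ωB97M-V/def2-TZVP: it moves by +0.7 kcal/mol. Over 178 steps of the class, computed alike, that change has a median of +0.4 kcal/mol; its middle eight tenths run from -0.5 kcal/mol to +2.2 kcal/mol: this step lies inside that span. The class's median move is small, +0.4 kcal/mol, so it is the allowance that counts; for a next step of this class computed alike, add the class's median to its barrier at M06-2X/def2-TZVP and allow 1.8 kcal/mol either way for the barrier at ωB97M-V/def2-TZVP: in the class itself that held for eight of ten or more of the steps. This step's own barriers, 65.4 kcal/mol at M06-2X/def2-TZVP and 66.1 kcal/mol at ωB97M-V/def2-TZVP, differ by 0.7 kcal/mol; with the median added the sum reads 65.8 kcal/mol and misses by 0.3 kcal/mol: within the allowance. This step is one of the 178 steps counted.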